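`O=[S@@:3]1[CH2:5][C:6](c2ccc(Br)cc2)=[CH:4][CH2:9][O:2]1>>O=[S:3]=[O:2].Brc1ccc([C:6](=[CH2:5])[CH:4]=[CH2:9])cc1`

`O=[S@@:3]1[CH2:5][CH:6]=[CH:4][CH2:9][O:2]1>>O=[S:3]=[O:2].[CH2:5]=[CH:6][CH:4]=[CH2:9]`

Each of the two reactions drawn here, read from left to right, is a retro-hetero-Diels-Alder loss of sulfur dioxide from a sultine to a diene.

Same in both reactions: a six-membered ring of S3, C5, C6, C4, C9 and O2, closed by the O2-S3 bond, with a double bond between C6 and C4. S3 also carries an unlabelled oxygen outside the ring. C5 and C9 are methylene carbons, and C4 bears one hydrogen. Two bonds break: C5-S3 and C9-O2. Nothing forms between atoms that were apart. C6-C4 drops to a single bond. C5-C6 rises to a double bond, C4-C9 likewise, and O2-S3 rises to a double bond too.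

Now the one difference, the group on C6. The 4-bromophenyl member has a benzene ring there, with bromine on the carbon opposite the attachment point; the hydrogen member has a plain hydrogen. C6 keeps all its neighbours, so neither group stands on an atom with a bond that breaks. The group does stand next to C5, one end of the breaking C5-S3 bond.

Both members give sulfur dioxide, from S3, O2 and the unlabelled oxygen, plus a four-carbon diene running C5, C6, C4, C9. The 4-bromophenyl member's diene carries its group on C6, an inner carbon of the chain; the hydrogen member's is the bare chain.

One set of geometries, from B3LYP-D3(BJ)/def2-SVP, serves both levels; no lower barrier is named where the two lie within 1.0 kcal/mol; a barrier means, for both members, the height above the reactant at its lowest located minimum; the kind of energy and the medium stay the same throughout: electronic energy, in the gas phase. Each member's transition state is the exo one; the endo paths are not compared here. At B3LYP-D3(BJ)/def2-SVP, the 4-bromophenyl member has a barrier of 20.7 kcal/mol and the hydrogen member one of 21.2 kcal/mol: the two lie 0.5 kcal/mol apart, too close to call. The 4-bromophenyl member's barrier stands at 15.8 kcal/mol and the hydrogen member's at 17.1 kcal/mol at B3LYP-D3(BJ)/def2-TZVP; between the two lies a gap of 1.3 kcal/mol, the 4-bromophenyl member being the lower. The barriers move by -4.9 kcal/mol for the 4-bromophenyl member and by -4.1 kcal/mol for the hydrogen member between B3LYP-D3(BJ)/def2-SVP and B3LYP-D3(BJ)/def2-TZVP; the hydrogen member's barrier less the 4-bromophenyl member's makes a gap of +0.5 kcal/mol before the change and of +1.3 kcal/mol after, a move of 0.8 kcal/mol. For the 240 pairs counted in this class, which 221 reactions make up, 4.4 kcal/mol is the median size of a barrier's move and 0.3 kcal/mol that of a gap's; eight of ten gaps move by 1.0 kcal/mol or less; among the 117 pairs with a called gap at B3LYP-D3(BJ)/def2-SVP the order is the same at B3LYP-D3(BJ)/def2-TZVP for 105, the other way round for none and too close to call for 12; this pair is one of those counted. If a further pair of this class is in question, the estimate of the gap at B3LYP-D3(BJ)/def2-TZVP is the gap at B3LYP-D3(BJ)/def2-SVP, to within 1.0 kcal/mol in eight cases of ten; a barrier by itself moves by 4.4 kcal/mol in the median, at least twice as far as a gap (0.3 kcal/mol); these numbers leave aside how near either level comes to the truth. Worked on this pair: a move of 0.8 kcal/mol, within the allowance of 1.0 kcal/mol; too close to call at B3LYP-D3(BJ)/def2-SVP, the pair's order is called at B3LYP-D3(BJ)/def2-TZVP: the 4-bromophenyl member has the lower barrier.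

How often such an estimate holds was counted on some computed cases of the class; for further cases it may hold less often.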